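Let us start at the board with the bonds that change: `C=C/C=C/[c:7]1o[cH:6][cH:9][cH:3]1.C[N:1]=[O:4]>>C=C/C=C/[C@@:7]12O[C@@H:6]([CH:9]=[CH:3]1)[O:4][N:1]2C`. We have a furan that carries a butadienyl chain next to its ring oxygen, and a nitroso compound with a methyl group on nitrogen. C7-N1 forms and C6-O4 forms, and a bicyclic product with an oxygen bridge comes out. In the calculation where the path begins, the two partners lie side by side in one complex.

In the order reactant end of the path, transition state, product end, the bonds that change have these Wiberg orders (IAO basis, at B3LYP-D3(BJ)/def2-SVP): C7-N1 0.01, 0.47, 0.93; C6-O4 0.02, 0.56, 0.92; C3-C9 1.29, 1.68, 1.91; C7-C3 1.50, 1.16, 0.96; C9-C6 1.59, 1.13, 0.97; N1-O4 1.89, 1.25, 0.94.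

A synchronicity of 1 would mean that the bonds that form or break (C7-N1 and C6-O4) have all gone through the same share of their change in bond order at the transition state; it is 0.92, and the bonds that only change their order are not counted in it.

Again reactant end, transition state, product end of the path: the labelled atoms' IAO charges, at B3LYP-D3(BJ)/def2-SVP, in e: C7 0.16, 0.22, 0.28; C3 -0.19, -0.14, -0.14; C9 -0.19, -0.15, -0.17; C6 0.04, 0.18, 0.26; N1 0.08, -0.11, -0.11; O4 -0.25, -0.34, -0.34.

N1 is the nitroso nitrogen, with its methyl group on one side and O4 on the other, and in the product it is bonded to the furan carbon that holds the butadienyl chain. For this nitrogen the calculation finds that among the labelled atoms N1 has become more negative by 0.19 e on the way to the transition state, more than any other.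

C6 is the unsubstituted furan carbon beside the ring oxygen; it keeps its hydrogen throughout, and in the product it stands between two oxygen atoms, the bridge oxygen and O4. At this carbon, on the way to the transition state C6 has become more positive by 0.14 e: the largest such shift among the labelled atoms.

Most of the shift in charge on the labelled atoms is done by the transition state.

Reactant end of the path, transition state, product end: in that order, the sum of the Wiberg orders of the changing bonds that end at one atom: N1 (C7-N1 and N1-O4): 1.90, 1.72, 1.87, the transition state's the lowest of the three; C6 (C6-O4 and C9-C6): 1.61, 1.69, 1.89, the transition state's neither the lowest nor the highest of the three by as much as 0.10.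

The reacting atoms close a ring of six atoms at the exo transition state, and for C7-N1 and C6-O4 to get there we find a barrier in electronic energy above the separated molecules at ωB97M-V/def2-TZVP//B3LYP-D3(BJ)/def2-SVP in the gas phase that comes to 22.7 kcal/mol.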